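Look at the reactant `C[C:4](C[NH:8][CH:7]=O)=[CH2:9]` with me and see what sits where. N8 carries a hydrogen and the formyl carbon C7, which bears the carbonyl oxygen. A methylene group links N8 to C4. C4 also holds a methyl group and is doubly bonded to the terminal methylene C9. Now the product, `C[C@:4]1([CH2:9][CH:7]=O)C[NH:8]1`. N8, its methylene neighbour and C4 make up a ring of three atoms, and C9 has become a methylene group between C4 and the aldehyde carbon C7.

Which bonds have to change? C7-C9 forms, N8-C4 forms, N8-C7 breaks, and C4-C9 drops to a single bond. The reacting atoms C4, C9, C7 and N8 form a ring of four atoms at the transition state.

What would you say from the drawing alone? A forecaster who saw only the structures reasoned as follows. The forecaster thought that the bond from nitrogen to the formyl carbon is strengthened by the nitrogen lone pair and should be costly to break. It reasoned that little would compensate for this cleavage in the gas phase, so the barrier should be very high. The forecaster judged that the product loses the amide conjugation and gains a small ring, so the transition state should be late. The forecaster argued that C7 could not reach C9 while nitrogen still gripped it, so N8-C7 would change before C7-C9. The forecaster pictured a path that would run in two stages through one transition state.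

Now we walk the path from the reactant end. Two conventions come before anything else: unless something else is named, an energy here is an electronic energy at B3LYP-D3(BJ)/def2-SVP in the gas phase, and a barrier is counted from the minimum at the reactant end of the path, and bond orders are Wiberg bond orders in the IAO basis.

Where do the atoms stand at the start of the stretch that matters? Watch the two distances that have to close and the amide bond: at 1% of the stretch of the path in which the bonds change the electronic energy at B3LYP-D3(BJ)/def2-SVP in the gas phase is 21.0 kcal/mol above the minimum at the reactant end of the path, with C7-C9 at 2.89 Å (bond order 0.01), N8-C4 at 2.43 Å (0.01), N8-C7 at 1.43 Å (1.04).

Next, look at the middle of the stretch and at the same three bonds. There, at 50% of that stretch the energy is 59.9 kcal/mol, with C7-C9 at 2.01 Å (bond order 0.31), N8-C4 at 2.01 Å (0.16), N8-C7 at 1.51 Å (0.90).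

Where is the top of the path? In the calculation, the transition state lies at 63% of the stretch of the path in which the bonds change. On the question of its position, the blind forecast that the transition state would be late does not hold: judged by how far the bond changes have come, the transition state is central.

How do the bonds compare at that point? The computed bond orders say that at the transition state, C7-C9 is further along than N8-C7. As for the sequence along the whole path, the blind forecast that N8-C7 would change before C7-C9 along the path has the numbers leaning against it: they put C7-C9 ahead, though not by enough on every measure for a firm call. The forecast that the path would run in two stages does not hold: the path has a single stage.

And how high is the top? The path itself has a barrier in electronic energy above the minimum at the reactant end of the path at B3LYP-D3(BJ)/def2-SVP in the gas phase that comes to 71.2 kcal/mol. A single-point energy on the same geometries yields a barrier in electronic energy above the minimum at the reactant end of the path at ωB97M-V/def2-TZVP//B3LYP-D3(BJ)/def2-SVP in the gas phase that comes to 69.9 kcal/mol. Turning to the height, the blind forecast of 65.0 kcal/mol for the barrier in electronic energy above the minimum at the reactant end of the path at B3LYP-D3(BJ)/def2-SVP in the gas phase lies 6.2 kcal/mol under the calculated value.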